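I have this step, `n1n(/c(=N/NC(CC(Nc2nccs2)=O)=O)sc1[C:9]([O:1][CH2:6][CH:7]=[CH2:4])=[CH2:3])-c1ccc(cc1)S(N)(=O)=O>>c1c(-n2/c(=N/NC(=O)CC(=O)Nc3sccn3)sc([C:9]([CH2:3][CH2:4][CH:7]=[CH2:6])=[O:1])n2)ccc(c1)S(=O)(N)=O`: how high is its barrier, and how long are the forming and the breaking bond at the saddle point?

The forecaster thought of one concerted shift on seeing these structures, with no intermediate. The drawing shows the Claisen rearrangement of an allyl enol ether.

Keep the two drawings in front of you while we go through it. In the reactant, O1 links C9 to C6, C9 carries a double bond to C3, and C7 carries a double bond to C4. C9 also bears the ring. Between the two drawings, C4-C3 forms and C6-O1 breaks. O1-C9 turns into a double bond and C9-C3 becomes single. C7-C6 becomes a double bond and C4-C7 drops to a single bond.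

Now to the reasoning behind the forecast. The forecaster reasoned that the ring on C9 was the only substituent directly on the reacting atoms. It argued that this electron-poor ring would stabilize the polarization developing across O1, C9 and C3. The ring should also conjugate with the emerging carbonyl group. The forecaster inferred that a substituent there should bring the barrier down from that of the unsubstituted parent. The distant sulfonamide and thiazole amide groups should add only small effects in the gas phase. For the geometry, the forecaster pictured a somewhat dissociative transition state, with bond breaking ahead of bond making. It reasoned that the ring on C9 would favour the looser side of that picture. C6-O1 should therefore be clearly stretched, and C4-C3 should remain long.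

Now let us see what the calculation has to say.

The origin of both energies and geometries is the neural network potential OrbMol v2. The scale is gas-phase electronic energy, from the minimum at the start of the path.

Your first question was the height. For this step the computation returns a barrier that comes to 26.4 kcal/mol. The blind guess of 27.0 kcal/mol for the barrier lay 0.6 kcal/mol too high. The step as a whole carries a reaction energy of -18.3 kcal/mol between the path's two minima. The barrier rests on one initial conformer.

Your second question was the geometry, and the neighbouring bonds belong in that answer. GFN2-xTB supplied the Wiberg bond orders. On the oxygen side, the saddle point has an O1-C9 bond order of 1.36 at the saddle point and a C9-C3 bond order of 1.44. On the allyl side, it has a C7-C6 bond order of 1.38 and a C4-C7 bond order of 1.52. The two bonds you asked about show a C6-O1 bond order of 0.46 and a C4-C3 bond order of 0.37.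

Now their lengths, taking the carbon-oxygen bond first. The reactant has a C6-O1 separation of 1.45 Å at the reactant end, and the saddle point has a C6-O1 separation of 1.88 Å in the transition structure. The guess of 1.95 Å for C6-O1 came out 0.07 Å too long.

That leaves the new carbon-carbon bond. The product has C4-C3 measuring 1.54 Å in the path's last minimum, and the saddle point has a C4-C3 length of 2.19 Å at the saddle. The guess of 2.28 Å for C4-C3 ended up 0.09 Å too long. The potential was built to copy ωB97M-V/def2-TZVPD. The energy of the saddle point was lowered by three tenths of a kcal/mol, to match DFT on related steps.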